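`CO[CH:6]=[C:1]=O.CC(C)[CH:8]=[C:7]=O`

Each of the two reactants carries one substituent on its terminal carbon. In one molecule a methoxy group sits on C6, which is double-bonded to C1, and C1 in turn carries a carbonyl oxygen. In the other an isopropyl group sits on C8, which is double-bonded to C7, and C7 carries its own oxygen. The step as drawn is `CO[CH:6]=[C:1]=O.CC(C)[CH:8]=[C:7]=O>>CO[C@@H:6]1[C:1](=O)[C@H:8](C(C)C)[C:7]1=O`. As drawn, from left to right, this step is a [2+2] cycloaddition of two ketenes to a cyclobutane-1,3-dione. The new bonds are C6-C7 and C1-C8. C6-C1 drops to a single bond, and C8-C7 drops to a single bond. The product is a four-membered ring with its two carbonyl groups across from each other, and the methoxy and isopropyl groups stand on the two remaining ring carbons.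

The forecaster reasoned that each ketene would have an electron-poor central carbon and an electron-rich terminal carbon. It reasoned, mistakenly, that the methoxy group would make C6 the better nucleophile, whereas such a group pushes π density toward the far carbon of the double bond and not its own. The forecaster judged the isopropyl group a weak donor that would leave C7 the more electrophilic central carbon. The forecaster thought this supposedly matched pairing would lower the barrier. It expected the isopropyl group to work against the approach of the two molecules. For the overall energy, the forecaster reasoned that two carbon-carbon double bonds would be spent on two single bonds and a small ring. It expected the step to stay exothermic, with the substituents taking a small part of that back.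

The structures leave two questions open: how high the barrier stands and how much energy the step releases. For the energies, the level is ωB97M-V/def2-TZVP//B3LYP-D3(BJ)/def2-SVP in the gas phase and the energies are given in electronic energy, unless something else is named; a barrier is counted from the separated molecules. The calculation finds a barrier of 14.8 kcal/mol in electronic energy above the separated molecules at ωB97M-V/def2-TZVP//B3LYP-D3(BJ)/def2-SVP in the gas phase. The blind forecast of 27.0 kcal/mol for the barrier in electronic energy above the separated molecules at ωB97M-V/def2-TZVP//B3LYP-D3(BJ)/def2-SVP in the gas phase lies 12.2 kcal/mol over the calculated value. Between the two sides of the step lies a reaction energy in electronic energy between the separate, relaxed molecules of the two sides at ωB97M-V/def2-TZVP//B3LYP-D3(BJ)/def2-SVP in the gas phase that comes to -36.4 kcal/mol. The blind forecast of -24.0 kcal/mol for the reaction energy in electronic energy between the separate, relaxed molecules of the two sides at ωB97M-V/def2-TZVP//B3LYP-D3(BJ)/def2-SVP in the gas phase lies 12.4 kcal/mol over the calculated value.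

The same saddle point can also be read at other levels. Keeping the structures of the saddle point and of the minima on both sides as B3LYP-D3(BJ)/def2-SVP gave them, the barrier in electronic energy above the separated molecules in the gas phase is 9.3 kcal/mol at B3LYP-D3(BJ)/def2-SVP, 11.7 kcal/mol at B3LYP-D3(BJ)/def2-TZVP, 15.3 kcal/mol at M06-2X/def2-TZVP, 7.9 kcal/mol at PBE0-D3(BJ)/def2-SVP and 14.8 kcal/mol at ωB97M-V/def2-TZVP. Taking the level of the geometries as the reference, going from B3LYP-D3(BJ)/def2-SVP to B3LYP-D3(BJ)/def2-TZVP//B3LYP-D3(BJ)/def2-SVP, in electronic energy in the gas phase, raises the barrier, counted from the separated molecules, by 2.3 kcal/mol. With that reference kept, going from B3LYP-D3(BJ)/def2-SVP to M06-2X/def2-TZVP//B3LYP-D3(BJ)/def2-SVP, in electronic energy in the gas phase, raises the barrier, counted from the separated molecules, by 5.9 kcal/mol. The remaining comparison is this one: going from B3LYP-D3(BJ)/def2-SVP to PBE0-D3(BJ)/def2-SVP//B3LYP-D3(BJ)/def2-SVP, in electronic energy in the gas phase, lowers the barrier, counted from the separated molecules, by 1.5 kcal/mol.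

The continuum treatments come last. Going from the gas phase to a conductor-like polarizable continuum model of acetonitrile at B3LYP-D3(BJ)/def2-SVP, in electronic energy, lowers the barrier, counted from the separated molecules, by 1.2 kcal/mol. With the second model of that solvent, going from the gas phase to the SMD (solvation model based on density) continuum model of acetonitrile at B3LYP-D3(BJ)/def2-SVP, in electronic energy, lowers the barrier, counted from the separated molecules, by 2.0 kcal/mol. For the other solvent, going from the gas phase to a conductor-like polarizable continuum model of toluene at B3LYP-D3(BJ)/def2-SVP, in electronic energy, moves the barrier, counted from the separated molecules, by 0.6 kcal/mol, which counts as about the same. Its second model completes the pair, where going from the gas phase to the SMD (solvation model based on density) continuum model of toluene at B3LYP-D3(BJ)/def2-SVP, in electronic energy, moves the barrier, counted from the separated molecules, by 0.7 kcal/mol, which counts as about the same.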